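Let us put the step on the board, `Clc1ccc([N:2]=[N+:5]=[N-:3])cc1.C/[CH:4]=[CH:8]\CC#N>>C[C@H:4]1[N:3]=[N:5][N:2](c2ccc(Cl)cc2)[C@H:8]1CC#N`, and start with the bonds that have to be made: N2-C8 and N3-C4 form. On the drawing, no atom leaves either molecule. C8-C4 drops to a single bond, and N2-N5 drops to a single bond as well. N2 carries the chlorophenyl ring, N5 stands between N2 and N3, C4 carries the methyl group, and C8 carries the cyanomethyl group. In the product, N2, N3, N5, C4 and C8 make up a five-membered ring. The step drawn here, read from left to right, is a 1,3-dipolar cycloaddition of an azide to an alkene. At the saddle point the reacting atoms form a ring of five atoms.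

We have the saddle point and the minima on both sides as optimised at B3LYP-D3(BJ)/def2-SVP, and every other level we look at today is a single point on those geometries. So we put three questions on the board. How high is the barrier at each level? What reaction energy does each level give? And how far does each level stand from the geometry's own level?

The setting, unless another is named: electronic energy, B3LYP-D3(BJ)/def2-SVP, the gas phase, with a barrier measured from the separated molecules. We begin with the optimised structures themselves, where the calculation gives a barrier of 12.2 kcal/mol above the separated molecules, in electronic energy at B3LYP-D3(BJ)/def2-SVP in the gas phase. Now the single points, one level after another. Two of them leave out the dispersion term. One of these two has a barrier of 21.4 kcal/mol above the separated molecules, in electronic energy at B3LYP/6-31G(d)//B3LYP-D3(BJ)/def2-SVP in the gas phase. The other has a barrier of 23.1 kcal/mol above the separated molecules, in electronic energy at B3LYP/def2-SVP//B3LYP-D3(BJ)/def2-SVP in the gas phase. The next single point keeps the dispersion term with another basis set, and it comes out with a barrier of 16.6 kcal/mol above the separated molecules, in electronic energy at B3LYP-D3(BJ)/def2-TZVP//B3LYP-D3(BJ)/def2-SVP in the gas phase. Another functional closes the round of barriers, with a barrier of 21.4 kcal/mol above the separated molecules, in electronic energy at ωB97X-D/def2-TZVP//B3LYP-D3(BJ)/def2-SVP in the gas phase.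

Now the reaction energies, in the same order of levels. On the optimised structures we write down a reaction energy that comes to -28.7 kcal/mol between the separate, relaxed molecules of the two sides, in electronic energy at B3LYP-D3(BJ)/def2-SVP in the gas phase. The next level gives a reaction energy that comes to -21.8 kcal/mol between the separate, relaxed molecules of the two sides, in electronic energy at B3LYP/6-31G(d)//B3LYP-D3(BJ)/def2-SVP in the gas phase. Then we write a reaction energy that comes to -19.9 kcal/mol between the separate, relaxed molecules of the two sides, in electronic energy at B3LYP/def2-SVP//B3LYP-D3(BJ)/def2-SVP in the gas phase. The level after that has a reaction energy that comes to -22.0 kcal/mol between the separate, relaxed molecules of the two sides, in electronic energy at B3LYP-D3(BJ)/def2-TZVP//B3LYP-D3(BJ)/def2-SVP in the gas phase. The last line on the board is a reaction energy that comes to -29.3 kcal/mol between the separate, relaxed molecules of the two sides, in electronic energy at ωB97X-D/def2-TZVP//B3LYP-D3(BJ)/def2-SVP in the gas phase.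

That leaves the shifts in the barrier against the geometry's own level. Taking the levels again in that order, set against B3LYP-D3(BJ)/def2-SVP, B3LYP/6-31G(d)//B3LYP-D3(BJ)/def2-SVP raises the barrier, counted from the separated molecules, by 9.2 kcal/mol; both barriers are in electronic energy in the gas phase. The dispersion term has a number of its own: at B3LYP-D3(BJ)/def2-SVP, in electronic energy, the D3(BJ) dispersion term lowers the barrier, counted from the separated molecules, by 10.9 kcal/mol. Next on the board, set against B3LYP-D3(BJ)/def2-SVP, B3LYP-D3(BJ)/def2-TZVP//B3LYP-D3(BJ)/def2-SVP raises the barrier, counted from the separated molecules, by 4.4 kcal/mol; both barriers are in electronic energy in the gas phase. And for the last level, set against B3LYP-D3(BJ)/def2-SVP, ωB97X-D/def2-TZVP//B3LYP-D3(BJ)/def2-SVP raises the barrier, counted from the separated molecules, by 9.2 kcal/mol; both barriers are in electronic energy in the gas phase.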